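`C[S:3]c1c(F)c(F)c(F)c(F)c1F.C[C:9](=[O:7])[O:2][OH:1]`

Which bonds have to be made and which broken among S3, O1, O2, H1, O7 and C9 in this reaction: `C[S:3]c1c(F)c(F)c(F)c(F)c1F.C[C:9](=[O:7])[O:2][OH:1]>>C[S@@:3](c1c(F)c(F)c(F)c(F)c1F)=[O:1].C[C:9]([OH:7])=[O:2]`?

The step drawn here, read from left to right, is an oxidation of a sulfide or thiophene at sulfur by a peracid.

What are the two molecules? The sulfide `C[S:3]c1c(F)c(F)c(F)c(F)c1F` carries two groups on S3: a methyl group and a pentafluorophenyl ring, a six-membered carbon ring with a fluorine on each of the five carbons that are not bonded to sulfur. S3 has no bond to oxygen on the left of the arrow. The peracid `C[C:9](=[O:7])[O:2][OH:1]` is peracetic acid. Its C9 bears a methyl group, a double bond to O7 and a single bond to O2. O2 is joined to O1, and O1 bears H1.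

Which bonds break? Two do, and both are at O1: O1-O2 breaks and O1-H1 breaks.

Which bonds form? Again two: S3-O1 forms, joining the oxygen to the sulfur of the other molecule, and H1-O7 forms, placing the hydrogen on the second oxygen of the peracid.

What becomes of the two bonds at C9 that survive? O2-C9 rises to a double bond, and C9-O7 drops to a single bond.

What is new on the right of the arrow? The sulfoxide `C[S@:3](=[O:1])c1c(F)c(F)c(F)c(F)c1F` has O1 on S3, drawn with a double bond beside the methyl group and the ring, and with a defined configuration at S3. In the acetic acid `C[C:9](=[O:2])[OH:7]`, O7 bears the former H1 and O2 is the carbonyl oxygen.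

Electronic energies in the gas phase, barriers from the separated molecules; both levels on geometries from B3LYP-D3(BJ)/def2-SVP. This step's barrier reads 14.5 kcal/mol at B3LYP/def2-SVP and 10.6 kcal/mol at B3LYP-D3(BJ)/def2-SVP, a move by -3.9 kcal/mol. Its class, 56 steps computed alike, has a median of -3.8 kcal/mol for that change, with eight of ten from -5.6 kcal/mol to -3.2 kcal/mol: this step lies inside that span. A next step of this class computed alike: its barrier at B3LYP/def2-SVP plus the class's median, give or take 1.8 kcal/mol, is what to expect at B3LYP-D3(BJ)/def2-SVP: it held in eight of ten or more of these steps. Tried on this step: 10.7 kcal/mol expected, 10.6 kcal/mol found at B3LYP-D3(BJ)/def2-SVP: off by 0.1 kcal/mol, inside the allowance.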